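The bonds to be made and broken can be read from the labelled reaction `C[Si](C)(C)[C:9](=[O:7])[CH:8]=[C:6]=[O:2].C[CH:5]=[O:3]>>C[Si](C)(C)[C:9]1=[CH:8][C:6](=[O:2])[O:3][C@H:5](C)[O:7]1`. As drawn, from left to right, this step is a [4+2] cycloaddition of an alpha-oxoketene with a carbonyl compound to a 1,3-dioxin-4-one. The ketene, `C[Si](C)(C)[C:9](=[O:7])[CH:8]=[C:6]=[O:2]`, is a chain of three carbons with a trimethylsilyl group at one end. C9 bears that silyl group and the carbonyl oxygen O7 and is joined to C8. C8 bears one hydrogen and is doubly bonded to C6. C6, the central carbon of the ketene unit, is doubly bonded to both C8 and O2. The aldehyde, `C[CH:5]=[O:3]`, is acetaldehyde: C5 bears one hydrogen and a methyl group and is doubly bonded to O3.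

Two bonds form, both between the two molecules. The new bond O7-C5 joins the carbonyl oxygen of the ketene to the aldehyde carbon, and the new bond C6-O3 joins the aldehyde oxygen to the central ketene carbon. As drawn, the reacting atoms of the ketene are O7 and C6, with C9 and C8 between them along the chain. Those of the aldehyde are the two atoms of its carbonyl group. No bond breaks outright. O7-C9 drops to a single bond. C8-C6 drops to a single bond. C5-O3 drops to a single bond. C9-C8 rises to a double bond.

The product is new in its six-membered ring of O7, C9, C8, C6, O3 and C5. The trimethylsilyl group now stands on a ring alkene carbon, O2 is the carbonyl oxygen of the ring, and C5 is a stereocentre bearing methyl and hydrogen between two ring oxygens.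

Geometries from B3LYP-D3(BJ)/def2-SVP; on them electronic energies in the gas phase, barriers from the complex of the two partners. From the separated molecules this step's barrier at B3LYP/def2-SVP reads 1.1 kcal/mol; they first bind to a complex 2.9 kcal/mol below them, and from that complex the barriers here are counted. The depth of the complex is no sharp number here: in a double-zeta basis close partners borrow each other's basis functions, and that lowers both the complex and the transition state by a few kcal/mol against the separated molecules. The barrier of this step: 4.0 kcal/mol at B3LYP/def2-SVP; 4.6 kcal/mol at B3LYP-D3(BJ)/def2-SVP; the move, +0.6 kcal/mol. Over 248 steps of the class, computed alike, that change has a median of -0.7 kcal/mol; its middle eight tenths run from -1.7 kcal/mol to +1.4 kcal/mol: this step lies inside that span. The barrier at B3LYP/def2-SVP with the class's median added came within 2.1 kcal/mol of the barrier at B3LYP-D3(BJ)/def2-SVP in eight of ten or more of these steps: allow for as much on a next step of the class. For this step the sum is 3.3 kcal/mol and the barrier at B3LYP-D3(BJ)/def2-SVP 4.6 kcal/mol: 1.3 kcal/mol apart, within the allowance; taken as it is, the barrier at B3LYP/def2-SVP misses that at B3LYP-D3(BJ)/def2-SVP by 0.6 kcal/mol; this step is one of the 248 steps counted.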